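Where between the two structures of this step does the saddle point lie? The case is drawn as `FC(F)C1(C(F)F)C[C:3](=[O+:4][O-:5])C1>>FC(F)C1(C(F)F)C[C:3]2(C1)[O:5][O:4]2`. The step drawn here, read from left to right, is a closure of a carbonyl oxide to a dioxirane.

The reactant holds a ring of four carbons, and both difluoromethyl groups stand on a single ring carbon. That carbon lies opposite C3. C3 itself bears two ring methylene groups and the oxygen O4, which carries a positive formal charge; O4 in turn bears O5, which carries a negative formal charge. The product holds a three-membered ring of one carbon and two oxygens, joined at a spiro centre to the ring of four carbons. Read from the drawing, C3-O5 forms and C3-O4 drops to a single bond, and both formal charges disappear. The bond between the two oxygens is drawn single on both sides.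

The drawing leaves several matters open. How long is the forming bond at the saddle point, and how far has the bonding changed there? What happens to the charges on the two atoms that become joined? For these questions, charges are IAO charges and bond orders are Wiberg bond orders in the IAO basis.

The optimised saddle point has C3-O5 at 1.97 Å at the transition state, set against C3-O5 at 1.38 Å at the product end of the path. The calculation assigns a bond order of 0.37 for C3-O5 at the transition state and a bond order of 1.39 for C3-O4. On the new bond, C3-O5 stands at 10% of its change in bond order. Placed on the path, the transition state is early, and the path has a single stage.

Turning to the charges, the reactant has C3 with a charge of 0.31 e at the reactant end of the path, and the saddle point has C3 with a charge of 0.43 e at the transition state. The same comparison for the other atom gives O5 with a charge of -0.44 e at the reactant end of the path and O5 with a charge of -0.42 e at the transition state.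

How high is the saddle point, and where does the step end? For the energies, here the level is B3LYP-D3(BJ)/def2-SVP in the gas phase, energies are told in free energy (harmonic, 1 atm) and a barrier is measured from the reactant at its lowest located minimum, save where something else is named. The climb comes out as a 19.7 kcal/mol barrier in free energy (harmonic, 1 atm) above the reactant at its lowest located minimum at B3LYP-D3(BJ)/def2-SVP in the gas phase. The step ends with a -21.5 kcal/mol reaction energy in free energy (harmonic, 1 atm) between the reactant and the product, each at its lowest located minimum at B3LYP-D3(BJ)/def2-SVP in the gas phase.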